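Question: in the step `CC(C)C[n:8]1[n:5][n:3][c:6](C(F)(F)F)[n:9]1>>CC(C)C[N-:8][N+:9]#[C:6]C(F)(F)F.[N:5]#[N:3]`, which bonds change, and how high is the barrier to it?

Answer: two bonds have to break, C6-N3 and N8-N5, and no connection between two separate atoms is newly made. Start from the reactant, `CC(C)C[n:8]1[n:5][n:3][c:6](C(F)(F)F)[n:9]1`. Its ring has five members, four nitrogens and one carbon. Going round, the ring runs N8, N5, N3, C6, N9 and back to N8. The isobutyl group stands on N8, the trifluoromethyl group stands on C6, and N3, N5 and N9 bear no substituent. N3 is the ring neighbour of C6, and N5 is the ring neighbour of N8. Cutting C6-N3 and N8-N5 therefore takes the bonded pair N5 and N3 out of the ring as one unit. That pair leaves as dinitrogen, `[N:5]#[N:3]`, and N5-N3 rises to a triple bond. What remains is an open chain of three former ring atoms, `CC(C)C[N-:8][N+:9]#[C:6]C(F)(F)F`, running N8, N9, C6. N9 is the middle atom of this chain, still bonded to both N8 and C6. C6-N9 rises to a triple bond. As drawn, N8 carries the isobutyl group and a formal negative charge, while N9 carries a formal positive charge. The trifluoromethyl group stays on C6 with its three carbon-fluorine bonds intact, and the isobutyl group is untouched. No hydrogen atom changes place, and no second reactant takes part: one ring molecule gives two product molecules.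

How high is the barrier to this fragmentation?

No structure was relaxed in a solvent: each number there rests on single points at the gas-phase geometries and is set against the gas phase; energies are electronic, at B3LYP-D3(BJ)/def2-SVP, the barrier counted from the minimum at the reactant end of the path; 0.5 kcal/mol or less counts as about the same. The calculation puts the loss of dinitrogen from the ring at a barrier of 45.5 kcal/mol in the gas phase. For acetonitrile, the conductor-like model raises the barrier by 3.7 kcal/mol; SMD raises it by 4.9 kcal/mol. For toluene, the conductor-like model raises the barrier by 2.1 kcal/mol; SMD raises it by 2.8 kcal/mol. In the conductor-like model the barrier comes out 1.6 kcal/mol higher in acetonitrile than in toluene. Charges are IAO charges. The labelled atoms are the ring atoms of the reactant as drawn, N8, N5, N3, C6 and N9: at them C6-N3 and N8-N5 break, N5-N3 and C6-N9 rise to triple bonds, and N9 stays bonded to N8. Signs aside, the labelled atoms bear 0.52 e less charge at the transition state than at the reactant end of the path. Of every 100 steps computed alike whose labelled atoms bear over 0.10 e less charge, signs aside, at the transition state, acetonitrile in the conductor-like model lowers the barrier in 31, leaves it about the same in 36 and raises it in 33: this step is one of the 33 with the higher barrier; in SMD acetonitrile raises this step's barrier.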